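`FC(F)(F)[C:8]1=[C:9](Oc2ccccc2)[C:1](=[O:10])[C:2](=[O:3])[O:7]1`

Find O7-C2 and C2-C1 in the reaction as drawn, `FC(F)(F)[C:8]1=[C:9](Oc2ccccc2)[C:1](=[O:10])[C:2](=[O:3])[O:7]1>>[O+:3]#[C-:2].FC(F)(F)[C:8](=[O:7])[C:9](Oc1ccccc1)=[C:1]=[O:10]`: those are the two bonds that have to break, and no new bond has to form between atoms that start apart. The step drawn here, read from left to right, is a loss of carbon monoxide from a furan-2,3-dione to an alpha-oxoketene.

What is the reactant? It is a five-membered ring with one oxygen in it. Walk round it and you meet O7, C2, C1, C9 and C8, and then O7 again. C2 carries O3 as a carbonyl oxygen and is bonded to the ring oxygen O7. C1 carries O10 as a ketone oxygen and stands between C2 and C9. C8 and C9 share the ring's one carbon-carbon double bond; C8 bears the trifluoromethyl group, and C9 bears the phenoxy group through its ether oxygen.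

And what comes out? With O7-C2 and C2-C1 broken, C2 and O3 leave as carbon monoxide, where C2-O3 is drawn as a triple bond, with a formal negative charge on C2 and a formal positive charge on O3. The ring is gone, and an open chain through C8, C9 and C1 remains. O7-C8 rises to a double bond, which makes C8 a ketone carbon bearing the trifluoromethyl group. C9-C8 drops to a single bond. C1-C9 rises to a double bond, which gives the ketene unit running from C9 through C1 to O10, and the phenoxy group stays on C9. C1-O10 is drawn as a double bond on both sides.

The geometries come from B3LYP-D3(BJ)/def2-SVP; the barriers, electronic energies in the gas phase, count from the reactant at its lowest located minimum. The barrier of this step: 28.6 kcal/mol at B3LYP/def2-SVP; 27.6 kcal/mol at B3LYP-D3(BJ)/def2-SVP; the move, -1.0 kcal/mol. That move has a median of -0.5 kcal/mol in its class (219 steps computed alike) and runs from -1.0 kcal/mol to -0.2 kcal/mol in eight of ten: this step lies at the lower edge of that span. The class's median move, -0.5 kcal/mol, is small: what counts on a next step of this class computed alike is the allowance: the barrier at B3LYP/def2-SVP with the median added came within 0.5 kcal/mol of the barrier at B3LYP-D3(BJ)/def2-SVP in eight of ten or more of these steps. For this step too the sum came within the allowance: 28.1 kcal/mol, 0.5 kcal/mol from its barrier at B3LYP-D3(BJ)/def2-SVP.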